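`C[Si](C)(C)O[C:5]1=[C:7](Cl)[CH2:3][O:9][C:1](=O)[CH2:4]1>>C[Si](C)(C)O[C:5]([C:7](Cl)=[CH2:3])=[CH2:4].O=[C:1]=[O:9]`

`CO[C:5]1=[C:7](Cl)[CH2:3][O:9][C:1](=O)[CH2:4]1>>CO[C:5]([C:7](Cl)=[CH2:3])=[CH2:4].O=[C:1]=[O:9]`

Taken from left to right as drawn, the one reaction is a retro-hetero-Diels-Alder loss of carbon dioxide from a 3,6-dihydro-2-pyranone to a diene and so is the other.

The single change between the two structures is the group on C5: a trimethylsiloxy group in the trimethylsiloxy member, a methoxy group in the methoxy member. On the left-hand side of each reaction stands one molecule, a six-membered ring running C1, O9, C3, C7, C5, C4 and back to C1, with a carbonyl oxygen on C1, a chlorine on C7 and a double bond between C5 and C7. On the right-hand side stand two molecules: carbon dioxide, which holds C1 and O9, and an open-chain diene with the carbon sequence C3, C7, C5, C4. In both reactions, C4-C1 and C3-O9 break, and the ring is gone. C4-C5 rises to a double bond, C7-C3 rises to a double bond and O9-C1 rises to a double bond, while C5-C7 drops to a single bond. The varied group is bonded through its oxygen to C5 on both sides. C5 is an atom whose own bonds change, at C4-C5 and C5-C7. It is next to C4, an end of the breaking bond C4-C1, and two bonds from C3, an end of the breaking bond C3-O9.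

The four numbers rest on the structures optimised at B3LYP-D3(BJ)/def2-SVP; neither the kind of energy nor the medium changes: each number is an electronic reaction energy in the gas phase; right-hand side less left-hand side, taken between the separate, relaxed molecules of the two sides: that is either member's reaction energy; lower means further towards the negative; at 1.0 kcal/mol or less apart, two reaction energies are too close to call. At B3LYP-D3(BJ)/def2-SVP, 3.3 kcal/mol is computed as the reaction energy of the trimethylsiloxy member, -1.4 kcal/mol as that of the methoxy member; the methoxy member's reaction energy is the lower of the two, by 4.7 kcal/mol. The trimethylsiloxy member's reaction energy at ωB97M-V/def2-TZVP amounts to 1.1 kcal/mol, the methoxy member's to -3.0 kcal/mol; the methoxy member's reaction energy is the lower of the two, by 4.1 kcal/mol. The methoxy member's reaction energy less the trimethylsiloxy member's equals the energy of an exchange on paper, in which the methoxy member's reaction runs forwards and the trimethylsiloxy member's backwards. On going from B3LYP-D3(BJ)/def2-SVP to ωB97M-V/def2-TZVP the reaction energy of the trimethylsiloxy member shifts by -2.2 kcal/mol, the one of the methoxy member by -1.6 kcal/mol; that takes the difference from -4.7 kcal/mol to -4.1 kcal/mol: a change of 0.6 kcal/mol. From 306 reactions of this class 387 pairs were formed and counted: 0.4 kcal/mol is the median size of a difference's change, 1.3 kcal/mol that of a reaction energy's shift; in eight pairs out of ten the change is 1.2 kcal/mol or less; a lower member is named at B3LYP-D3(BJ)/def2-SVP in 285 pairs; at ωB97M-V/def2-TZVP that member stays lower in 254, gives way in none, and the call is too close in 31; this pair is part of that count. On a further pair from this class, the difference at B3LYP-D3(BJ)/def2-SVP is kept as the estimate at ωB97M-V/def2-TZVP, with 1.2 kcal/mol either way covering eight cases out of ten; of the 285 ranked pairs the ranking survives in 254; one reaction energy alone shifts by 1.3 kcal/mol in the median, at least double the 0.4 kcal/mol of a difference; agreement between the two settings is counted; the accuracy of either level is a separate matter. In this pair the difference changes by 0.6 kcal/mol, within the rule's 1.2 kcal/mol; at B3LYP-D3(BJ)/def2-SVP as at ωB97M-V/def2-TZVP, the lower reaction energy belongs to the methoxy member.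

How often such an estimate holds was counted on some computed cases of the class; for further cases it may hold less often.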